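I start with what is drawn. The diene is `Br[C:3]([CH:1]=[CH2:7])=[CH2:9]`. Bromine sits on C3, an inner carbon. C1 carries only hydrogen. C7 and C9 are the two methylene ends. The partner is `CO/[CH:4]=[CH:8]/[N+](=O)[O-]`. Its double bond is C8-C4. The methoxy group sits on C4, the nitro group on C8.

Now the product, `CO[C@H:4]1[CH2:9][C:3](Br)=[CH:1][CH2:7][C@@H:8]1[N+](=O)[O-]`. I trace the ring as drawn: C4, C9, C3, C1, C7, C8, and back to C4. Six carbons. So the ends of the diene have each found one carbon of the alkene. C7-C8 forms. C9-C4 forms. That settles the regiochemistry: the methoxy carbon is joined to the methylene end next to the bromine-bearing C3, and the nitro carbon to the other end.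

The rest is bookkeeping. C7-C1 drops to a single bond. C3-C9 drops to a single bond. C8-C4 drops to a single bond. C1-C3 rises to a double bond, with bromine still on C3.

At the saddle point the reacting atoms form a ring of six, and the approach is endo. I commit to that picture and move on.

What do I still need? How high is the barrier? And how does the number depend on the level at which I evaluate it, when the saddle point and the minima on both sides are optimised once and the other levels are single points on those structures?

The convention comes before any energy: the level is B3LYP-D3(BJ)/def2-SVP in the gas phase and the energies are given in electronic energy, unless something else is named; a barrier is counted from the separated molecules.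

I take the geometry's own level as the reference and then go basis set by basis set. For the climb, on the geometries optimised at B3LYP-D3(BJ)/def2-SVP, the saddle point's and those of the minima on both sides, the barrier in electronic energy above the separated molecules in the gas phase comes to 16.1 kcal/mol at B3LYP-D3(BJ)/def2-SVP, 15.7 kcal/mol at B3LYP-D3(BJ)/6-31G(d) and 20.9 kcal/mol at B3LYP-D3(BJ)/def2-TZVP.

Next, the shifts, one at a time. For the Pople-type basis, set against B3LYP-D3(BJ)/def2-SVP, B3LYP-D3(BJ)/6-31G(d)//B3LYP-D3(BJ)/def2-SVP moves the barrier, counted from the separated molecules, by 0.4 kcal/mol, which counts as about the same, both in electronic energy in the gas phase.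

Then the triple-zeta basis: set against B3LYP-D3(BJ)/def2-SVP, B3LYP-D3(BJ)/def2-TZVP//B3LYP-D3(BJ)/def2-SVP raises the barrier, counted from the separated molecules, by 4.7 kcal/mol, both in electronic energy in the gas phase.

What about the other side of the step? The optimisation level yields a reaction energy in electronic energy between the separate, relaxed molecules of the two sides at B3LYP-D3(BJ)/def2-SVP in the gas phase that comes to -43.7 kcal/mol.

The second level returns a reaction energy in electronic energy between the separate, relaxed molecules of the two sides at B3LYP-D3(BJ)/6-31G(d)//B3LYP-D3(BJ)/def2-SVP in the gas phase that comes to -43.9 kcal/mol.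

The third level leaves me with a reaction energy in electronic energy between the separate, relaxed molecules of the two sides at B3LYP-D3(BJ)/def2-TZVP//B3LYP-D3(BJ)/def2-SVP in the gas phase that comes to -36.4 kcal/mol. Outside that comparison, ωB97M-V/def2-TZVP, which benchmarks usually find more accurate, gives this step a barrier of 23.0 kcal/mol and a reaction energy of -46.1 kcal/mol on the same geometries.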